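The drawing `COC[C@H]1[C@H](C(=O)OC)[C@H:4]2[CH:2]=[CH:9][C@@H:1]1[C:6](=O)[O:5]2>>O=[C:6]=[O:5].COC[C@H]1[C@H](C(=O)OC)[CH:4]=[CH:2][CH:9]=[CH:1]1` places a ring carbon bearing a methyl ester group next to C4 and a ring carbon bearing a methoxymethyl group next to C1. These two substituted carbons are bonded to each other and form one link between C1 and C4. Another link runs through C9 and C2, which share the one carbon-carbon double bond of the reactant. A third runs through C6 and O5: C6 is a carbonyl carbon joined to C1, and O5 is the ring oxygen joining C6 to C4. The reactant is a lactone, with each of C1 and C4 bearing one hydrogen. In the reaction, C1-C6 breaks and C4-O5 breaks, which releases C6 with its two oxygens as carbon dioxide, and O5-C6 rises to a double bond. In the remaining ring, C1-C9 rises to a double bond, C2-C4 rises to a double bond, and C9-C2 drops to a single bond. C1 and C4 now each bear one hydrogen, a ring double bond and a saturated ring carbon. The carbon ring of the diene product has six atoms.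

Of this reaction's class 30 reactions are computed by us and summarised on a card (the numbers of one class's reactions, counted together); each is, as drawn, a retro-Diels-Alder loss of carbon dioxide from the bicyclic adduct of a 2-pyrone and an alkene; these reactions all start from the adduct of 2-pyrone, methyl 2-pyrone-3-carboxylate or methyl 2-pyrone-5-carboxylate, and an alkene that bears two or three groups on its double bond. The setting: electronic energy, ωB97M-V/def2-TZVP//B3LYP-D3(BJ)/def2-SVP, the gas phase; a barrier is measured from the minimum at the reactant end of the path. The card's barriers have a median of 38.5 kcal/mol; eight of ten lie between 37.2 kcal/mol and 40.1 kcal/mol. Tried on its own members, each left out in turn, the median of the others misses the calculated barrier by 1.2 kcal/mol on the mean; 93% of these estimates lie within two kcal/mol. Left out in its turn, this reaction is given 38.5 kcal/mol. This reaction's calculated barrier is 37.3 kcal/mol. That lies at the lower edge of the span of the card's middle eight tenths, within 0.1 kcal/mol of that end. By 1.2 kcal/mol the estimate is too high: a miss about as large as the card's mean error, 1.2 kcal/mol. At the saddle point, the card has C1-C6 between 1.77 Å and 1.85 Å in eight of ten reactions and estimates 1.81 Å; calculated: 1.76 Å; the card has C4-O5 between 2.11 Å and 2.23 Å in eight of ten reactions and estimates 2.17 Å; calculated: 2.21 Å.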